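The phenoxy member: `c1ccc(O[C@@H:4]2[CH2:9][C:5](c3ccccc3)=[N:2]2)cc1>>c1ccc(O/[CH:4]=[N:2]\[C:5](c2ccccc2)=[CH2:9])cc1`

The cyclopropyl member: `c1ccc([C:5]2=[N:2][C@H:4](C3CC3)[CH2:9]2)cc1>>c1ccc([C:5](/[N:2]=[CH:4]\C2CC2)=[CH2:9])cc1`

Each of the two reactions drawn here, read from left to right, is a four-electron ring opening of a 1-azetine.

The single change between the two structures is the group on C4: the phenoxy member carries a phenoxy group there, bound through its oxygen, and the cyclopropyl member carries a cyclopropyl group, bound through a ring carbon. Everything else is common to both. Each reactant is a four-membered ring with one nitrogen in it. Going round the ring, N2 is double-bonded to C5, C5 carries a phenyl group and is singly bonded to the methylene carbon C9, C9 is singly bonded to C4, and C4 is singly bonded to N2. C4 also bears one hydrogen.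

In both reactions C9-C4 breaks, and the ring opens there. No bond forms between atoms that were apart in the reactant. C9-C5 rises to a double bond. N2-C4 rises to a double bond. C5-N2 drops to a single bond.

The varied group sits directly on a reacting atom: C4 is one end of the bond that breaks. Each product is an open chain running C9, C5, N2, C4, with a terminal methylene at C9, the phenyl group on C5, and the varied group on C4, which now carries one hydrogen and is double-bonded to N2.

The numbers compared are barriers at B3LYP-D3(BJ)/def2-SVP in the gas phase; a barrier means, for both members, the height above the reactant at its lowest located minimum; at 1.0 kcal/mol or less a gap counts as too close to call; both kinds of energy are computed on one set of geometries, optimised at B3LYP-D3(BJ)/def2-SVP, with the harmonic frequencies from there; 298.15 K and 1 atm, ideal gas, are the conditions of the free energies.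

The barriers in electronic energy are 38.1 kcal/mol for the phenoxy member and 36.6 kcal/mol for the cyclopropyl member; the cyclopropyl member's is the lower by 1.5 kcal/mol.

The phenoxy member comes to a barrier of 36.4 kcal/mol in free energy, the cyclopropyl member to one of 35.0 kcal/mol: the two lie 1.4 kcal/mol apart, and the cyclopropyl member has the lower barrier.

The change from electronic energy to free energy moves the phenoxy member's barrier by -1.7 kcal/mol and the cyclopropyl member's by -1.6 kcal/mol; taken as the cyclopropyl member's barrier less the phenoxy member's, the gap is -1.5 kcal/mol in electronic energy and -1.4 kcal/mol in free energy, a move of 0.1 kcal/mol.

Taking the counted pairs of the class together, 399 pairs of 336 reactions, the sizes of the moves have these medians: 1.6 kcal/mol for a barrier, 0.3 kcal/mol for a gap; for eight of ten gaps the move is 0.7 kcal/mol or less; the order that is called in electronic energy, in 266 pairs, stands in free energy in 251, is turned round in none and is too close to call in 15; the count takes in this pair too.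

With a further pair of the class in view, the gap in free energy is usually found within 0.7 kcal/mol of the gap in electronic energy; a single barrier is another matter: its median move, 1.6 kcal/mol, is at least twice the gap's, 0.3 kcal/mol; none of these numbers says how accurate the harmonic treatment is.

For this pair the gap's move is 0.1 kcal/mol: within the 0.7 kcal/mol that covers eight cases of ten; and the order stands: the lower barrier is the cyclopropyl member's in electronic energy and in free energy.

How often such an estimate holds was counted on some computed cases of the class; for further cases it may hold less often.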